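`Clc1ccc([C:6]#[N+:5][S-:7])cc1.C1CC1[C:2]#[CH:4]>>Clc1ccc(-[c:6]2[n:5][s:7][cH:4][c:2]2C2CC2)cc1`

`Clc1ccc([C:6]#[N+:5][S-:7])cc1.C[C:2]#[CH:4]>>C[c:2]1[c:6](-c2ccc(Cl)cc2)[n:5][s:7][cH:4]1`

Each of the two reactions drawn here, read from left to right, is a 1,3-dipolar cycloaddition of a nitrile sulfide to an alkyne.

The single change between the two structures is the group on C2 of the alkyne: a cyclopropyl group in the cyclopropyl member and a methyl group in the methyl member. Everything else in the drawings is identical. The alkyne partner is cyclopropylacetylene in the cyclopropyl member and propyne in the methyl member. In both, C2 is triply bonded to C4, and C4 carries a hydrogen atom, making it the terminal carbon. The other partner, the same molecule in both members, is a linear chain of three atoms, C6, N5 and S7. C6 is triply bonded to N5, N5 bears a formal positive charge, and S7 bears a formal negative charge. C6 also carries a benzene ring with a chlorine atom para to the point of attachment. In both members, two bonds form: C6-C2 and S7-C4. No bond is drawn as breaking. The triple bonds C6-N5 and C2-C4 become bonds of the new ring. The varied group stands directly on C2, an atom that gains a bond, and it stays there in the product. Each product is an isothiazole, a five-membered ring with sulfur and nitrogen as neighbours and three carbons. Read around the ring, the atoms run C6, N5, S7, C4, C2. In the products, C6 bears the chlorophenyl group, C4 its hydrogen atom, and C2 the cyclopropyl or methyl group.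

Either member's barrier starts from the separated molecules; the numbers compared are electronic energies in the gas phase; which barrier is the lower is said only for gaps over 1.0 kcal/mol; no structure is optimised anew for either level: the geometries are those of B3LYP-D3(BJ)/def2-SVP.

At B3LYP/def2-SVP one finds a barrier of 17.8 kcal/mol for the cyclopropyl member and of 17.9 kcal/mol for the methyl member; the gap, 0.1 kcal/mol, is too close to call.

The cyclopropyl member's barrier stands at 8.6 kcal/mol and the methyl member's at 9.9 kcal/mol at B3LYP-D3(BJ)/def2-SVP; between the two lies a gap of 1.3 kcal/mol, the cyclopropyl member being the lower.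

Between B3LYP/def2-SVP and B3LYP-D3(BJ)/def2-SVP the two barriers move by -9.2 kcal/mol (the cyclopropyl member) and -8.0 kcal/mol (the methyl member); the gap, the methyl member's barrier less the cyclopropyl member's, goes from +0.1 kcal/mol to +1.3 kcal/mol: a move of 1.2 kcal/mol.

With 312 pairs of 247 reactions of this class counted, 7.7 kcal/mol is the median size of a barrier's move and 0.3 kcal/mol that of a gap's; eight of ten gaps move by 0.8 kcal/mol or less; 111 of the pairs have a gap that is called at B3LYP/def2-SVP: at B3LYP-D3(BJ)/def2-SVP the order is kept in 79 of these, turned round in 5 and too close to call in 27; this pair is one of those counted.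

When a further pair of the class is taken up, the gap at B3LYP/def2-SVP stands for the gap at B3LYP-D3(BJ)/def2-SVP, give or take 0.8 kcal/mol in eight cases of ten; against a gap's 0.3 kcal/mol, a barrier's own median move is 7.7 kcal/mol: twice as much or more; these numbers leave aside how near either level comes to the truth.

This pair's own move of the gap, 1.2 kcal/mol, lies beyond the 0.8 kcal/mol of eight in ten; the order of the two is too close to call at B3LYP/def2-SVP and called at B3LYP-D3(BJ)/def2-SVP, with the cyclopropyl member the lower.

How often such an estimate holds was counted on some computed cases of the class; for further cases it may hold less often.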